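`[RhH2+:3]<-1<-2(<-[OH]C)(<-[P:1](C)(C)CCC[P:2]2(C)C)<-[CH2:4]=[CH:6]1C[C@@]1(O[C@H]([C@@H]([C@@H]1O)O)n1c([nH]c(cc1)=O)=O)CO`

Start with what stays the same on both sides of this step: the carbon chain linking P1 to P2, the sugar ring with its nitrogen-linked dione ring, and one of the two hydrogens on Rh3. Keep those in the background, and turn to the part that moves.

`[RhH2+:3]<-1<-2(<-[OH]C)(<-[P:1](C)(C)CCC[P:2]2(C)C)<-[CH2:4]=[CH:6]1C[C@@]1(O[C@H]([C@@H]([C@@H]1O)O)n1c([nH]c(cc1)=O)=O)CO>>[RhH+:3]<-1(<-[OH]C)([C@@H:6]([CH3:4])C[C@@]2(O[C@H]([C@H](O)[C@@H]2O)n2ccc(=O)[nH]c2=O)CO)<-[P:2](C)(C)CCC[P:1]1(C)C`

The drawing shows an insertion of an alkene into one rhodium-hydrogen bond of a cationic dihydride. What sits on the metal? The ligands of Rh3 at the start include bis(dimethylphosphino)propane and methanol. Beside them you find H3 and the side-on alkene, with C4 at its end and C6 as its inner carbon, the one bearing the chain to the sugar ring. The alkene starts lined up with the bond from Rh3 to H3, so no turn is in the barrier. Both energies and geometries are those of a neural network potential, OrbMol v2. The whole is a cation with one charge, computed without a counterion.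

Given the kind of step, the drawing and a short note on the start, and no number, the forecaster reasoned that H3 only had to slide from the metal onto the terminal carbon C4 while the inner carbon C6 closed onto rhodium. It judged that the cationic, electron-poor metal polarised the alkene and readied it to accept a hydride, and that a hydride opposite a strongly donating phosphorus was weakly held. The electron-rich diphosphine, with its methyl groups, seemed to add little hindrance and to push density toward the hydrides, while methanol looked like a weak spectator that stayed on the metal. Two things, it thought, would cost a little: the metal ended on the substituted carbon as a secondary alkyl, drawing the chain with its sugar-like ring toward the metal, and stabilising contacts from a hydroxyl or ring oxygen might be partly given up. With the alkene already aligned, it added no reorganisation cost and settled on a small barrier. It pictured an early to middling saddle point, where H3 had stretched only a little as it bridged metal and carbon.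

Now to the calculation. Which bonds change? C4-H3 forms, and Rh3-H3 and Rh3-C4 pass into an agostic contact. The drawing leaves it out, but at the end H3 and C4 are still held by Rh3, an agostic contact. Keep your eye on H3 as you read the distances. How far does it travel from the metal? At the outset Rh3-H3 is 1.58 Å, at the top 1.63 Å, at the finish 1.86 Å. The guess of 1.67 Å for Rh3-H3 at the transition state lay 0.04 Å too long. And what of its new partner? Rh3-C4 moves from 2.28 Å through 2.25 Å at the top to 2.33 Å. At the finish C4-H3 stands at 1.19 Å. No length is given for C4-H3 at the saddle, where the method is less certain.

Follow the alkene carbons next. C6-C4 goes from 1.37 Å at the outset to 1.42 Å at the top and to 1.50 Å at the finish. And how does C6 sit on the metal? Rh3-C6 is 2.15 Å at the top and 2.06 Å at the finish. What do the phosphorus atoms do meanwhile? At the top Rh3-P1 is 2.32 Å; it is 2.38 Å at the outset and 2.23 Å at the finish. Rh3-P2 goes from 2.26 Å through 2.30 Å at the top to 2.35 Å.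

OrbMol v2 was fitted to ωB97M-V/def2-TZVPD, and a small network taught at this level on like steps corrected its electronic energies. Turn now to the energies. The scale is gas-phase electronic energy, from the first minimum. The path crosses a saddle point 4.4 kcal/mol above the start. A single starting conformer underlies the barrier. On the barrier the forecaster gave 6.0 kcal/mol, which is 1.6 kcal/mol too high. And how do the two ends of the step compare? The end minus the start is -0.7 kcal/mol, too little to call one the lower.

Before you carry these figures elsewhere, note what they leave aside. Zero-point energy is left out of the electronic energies, and a hydrogen moves in this step. Forms with the ligands rearranged were not computed. Only this one step of the cycle was calculated.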